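`CCC[C@@:3]1(C)[CH2:4][C:5](=O)[O:8]1>>CCC[C:3](C)=[CH2:4].O=[C:5]=[O:8]`

`C[C@:3]1(c2ccccc2F)[CH2:4][C:5](=O)[O:8]1>>C[C:3](c1ccccc1F)=[CH2:4].O=[C:5]=[O:8]`

Read from left to right, both reactions drawn here are of one class: each is a loss of carbon dioxide from a beta-lactone ([2+2] cycloreversion to an alkene).

One group separates the two structures: the propyl member has a propyl group on C3, and the 2-fluorophenyl member has a 2-fluorophenyl group there, with the fluorine on the ring carbon next to the one bonded to C3. Each reactant is a beta-lactone, a four-membered ring of three carbons and one oxygen. In both members the ring runs from C3 through the methylene carbon C4 and the carbonyl carbon C5 to the ring oxygen O8, which closes back onto C3; C3 also bears a methyl group. In both reactions C4-C5 breaks and C3-O8 breaks. No bond forms between atoms that were unbonded; C4-C3 rises to a double bond, and O8-C5 rises to a double bond. The changed group sits directly on C3, an atom that loses its bond to O8. The products are carbon dioxide, built from C5, O8 and the carbonyl oxygen, and an alkene with a methylene end at C4, whose partner C3 keeps the methyl group and the changed group.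

At 1.0 kcal/mol or less a gap counts as too close to call; for either member a barrier is the height above the reactant at its lowest located minimum; the barriers are given in electronic energy, all of them at B3LYP-D3(BJ)/def2-SVP; one set of geometries, from the gas phase, serves both media. The propyl member comes to a barrier of 33.5 kcal/mol in the gas phase, the 2-fluorophenyl member to one of 33.1 kcal/mol; with 0.4 kcal/mol between the two, the barriers are too close to call. For the propyl member the barrier in a conductor-like polarizable continuum model of toluene is 31.1 kcal/mol, for the 2-fluorophenyl member it is 29.6 kcal/mol: the 2-fluorophenyl member has the lower barrier, by 1.5 kcal/mol. From the gas phase to the conductor-like model of toluene the propyl member's barrier moves by -2.4 kcal/mol and the 2-fluorophenyl member's by -3.5 kcal/mol; the 2-fluorophenyl member's barrier less the propyl member's makes a gap of -0.4 kcal/mol before the change and of -1.5 kcal/mol after, a move of 1.1 kcal/mol. For the 196 pairs counted in this class, which 106 reactions make up, a barrier's move has a median size of 2.2 kcal/mol, a gap's move one of 0.8 kcal/mol, and eight of ten gaps move by no more than 1.6 kcal/mol; the order that is called in the gas phase, in 151 pairs, stands in the conductor-like model of toluene in 145, is turned round in none and is too close to call in 6; the count takes in this pair too. If a further pair of this class is in question, the estimate of the gap in the conductor-like model of toluene is the gap in the gas phase, to within 1.6 kcal/mol in eight cases of ten; against a gap's 0.8 kcal/mol, a barrier's own median move is 2.2 kcal/mol: twice as much or more; none of these numbers says how accurate the continuum model is. The gap of this pair moves by 1.1 kcal/mol, which lies within the 1.6 kcal/mol that covers eight cases of ten; too close to call in the gas phase, the pair's order is called in the conductor-like model of toluene: the 2-fluorophenyl member has the lower barrier.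

How often such an estimate holds was counted on some computed cases of the class; for further cases it may hold less often.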